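`Cl[C:5]#[N+:8][O-:4].[CH2:7]=[O:1]`

Chlorine is the one substituent on C5 of the nitrile oxide `Cl[C:5]#[N+:8][O-:4]`, a chain of three heavy atoms in which C5 is triple-bonded to N8 and N8 is singly bonded to O4. N8 carries a formal positive charge and O4 a formal negative charge, and the molecule as a whole is neutral. Formaldehyde `[CH2:7]=[O:1]` has two hydrogens on C7, and O1 bears nothing beyond its double bond to C7. The whole step reads `Cl[C:5]#[N+:8][O-:4].[CH2:7]=[O:1]>>Cl[C:5]1=[N:8][O:4][CH2:7][O:1]1`. The step drawn here, read from left to right, is a 1,3-dipolar cycloaddition of a nitrile oxide to a carbonyl group.

Each partner brings two reacting atoms. In the nitrile oxide these are the two ends of the chain, C5 and O4, while N8 between them takes up no new partner. In formaldehyde both atoms of the carbonyl group react: O1 is joined to C5, and C7 is joined to O4. Two bonds form, C5-O1 and O4-C7, and no bond is drawn as breaking. The opposite pairing, with C5 joined to C7 and O4 joined to O1, is not the step drawn here. C5-N8 changes from a triple bond in the reactant to a double bond in the product, and O1-C7 drops to a single bond. The chlorine and the two hydrogens keep their places throughout. The product `Cl[C:5]1=[N:8][O:4][CH2:7][O:1]1` holds a new five-membered ring in which the methylene carbon C7 stands between two oxygens, C5 bears the chlorine and a double bond to N8, and no formal charge remains.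

The geometries come from B3LYP-D3(BJ)/def2-SVP; the barriers, electronic energies in the gas phase, count from the separated molecules. -3.0 kcal/mol: by so much this step's barrier moves from M06-2X/def2-TZVP, 10.7 kcal/mol, to ωB97M-V/def2-TZVP, 7.7 kcal/mol. Among the 42 steps of its class computed alike the median move is -3.3 kcal/mol; between -3.6 kcal/mol and -2.8 kcal/mol lie eight of ten: this step lies inside that span. Add the class's median to a barrier at M06-2X/def2-TZVP: in eight of ten or more of these steps the sum lay within 0.5 kcal/mol of the barrier at ωB97M-V/def2-TZVP; on a next step of the class allow for as much. On this step itself 10.7 kcal/mol with the median added gives 7.4 kcal/mol, 0.3 kcal/mol from the 7.7 kcal/mol at ωB97M-V/def2-TZVP: within that allowance; with nothing added the two barriers lie 3.0 kcal/mol apart; this step is itself among the 42 steps counted.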